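The forecaster could see the drawn structures and the list of bonds that change; it could see no energy, no distance and no bond order. What it had in front of it is this step: `N#Cc1cccc(/[N:6]=[CH:4]/[CH:3]=[CH:1]\[CH3:8])c1>>N#Cc1cccc([NH:6]/[CH:4]=[CH:3]\[CH:1]=[CH2:8])c1`. As drawn, from left to right, this step is a [1,5] sigmatropic shift of hydrogen from a methyl group, cis to the imine carbon and facing the lone pair of nitrogen, to the nitrogen of a 1-azadiene, giving a dienamine.

What does the drawing settle by itself? On the left, N6 carries a benzene ring with a cyano group meta to it. N6 is double-bonded to C4, C4 is joined to C3, C3 is double-bonded to C1, and C1 bears the methyl carbon C8, on which H8 stands. On the right, the former H8 stands on N6, and C8 has become a methylene end. So H8-N6 forms and H8-C8 breaks. C8-C1 and C3-C4 each rise to a double bond, while C1-C3 and C4-N6 each drop to a single bond. The cyano group and the ring keep all their bonds in the drawing.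

The drawing leaves three things open: what the passage of the hydrogen costs, how stretched its two partial bonds are at the saddle point, and where along the way that point lies. On the cost, the forecaster reasoned that the shift would be expensive, because the hydrogen would have to pass between two unbonded atoms along a bent bridge. It thought that nitrogen would help somewhat, since nitrogen should accept a hydrogen better than a carbon end. The forecaster concluded that the barrier should lie somewhat below that of a carbon-only shift. On the geometry, the forecaster expected both partial bonds to be clearly stretched. It reasoned that H8-N6 should be the shorter of the two, since a bond from nitrogen to hydrogen would be intrinsically shorter than one from carbon. On the position of the saddle point, the forecaster reasoned that the step should be close to balanced in energy and slightly uphill. It concluded that the hydrogen should lie roughly midway, and that the transition state should be central.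

Each of these claims needs its number, and the height of the saddle point comes first. Unless the sentence names something else, read every energy as electronic energy at ωB97M-V/def2-TZVP on geometries from B3LYP-D3(BJ)/def2-SVP in the gas phase and every barrier as measured from the minimum at the reactant end of the path. The calculation arrives at a barrier that comes to 29.3 kcal/mol above the minimum at the reactant end of the path, in electronic energy at ωB97M-V/def2-TZVP//B3LYP-D3(BJ)/def2-SVP in the gas phase. The blind forecast of 35.0 kcal/mol for the barrier in electronic energy above the minimum at the reactant end of the path at ωB97M-V/def2-TZVP//B3LYP-D3(BJ)/def2-SVP in the gas phase was 5.7 kcal/mol too high. And how do the two ends of the step compare with each other? The step as a whole comes with a reaction energy that comes to 1.9 kcal/mol between the minima at the two ends of the path, in electronic energy at ωB97M-V/def2-TZVP//B3LYP-D3(BJ)/def2-SVP in the gas phase.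

What sort of path connects those ends? The path has a single stage, and its saddle point has a single imaginary frequency of 1837i cm-1.

How far does the breaking bond stretch on the way there? The optimised structures have an H8-C8 distance of 1.10 Å at the reactant end of the path and an H8-C8 distance of 1.39 Å at the transition state. The forecast of 1.40 Å for H8-C8 was 0.01 Å too long, which counts as a hit. And how close has the hydrogen come to nitrogen? For the bond that forms, the computed path has an H8-N6 distance of 1.02 Å at the product end of the path and an H8-N6 distance of 1.34 Å at the transition state. The forecast of 1.35 Å for H8-N6 was 0.01 Å too long, which counts as a hit.

Distances are one measure of the position of the saddle point, and bond orders are another. The charges are IAO charges and the bond orders are of Wiberg's kind, in the IAO basis, at B3LYP-D3(BJ)/def2-SVP. The two bonds to the moving hydrogen come to a bond order of 0.43 for H8-N6 at the transition state and a bond order of 0.45 for H8-C8. What do the chain bonds show at that point? The computed structure has a bond order of 1.36 for C8-C1 and a bond order of 1.37 for C3-C4. Beside these stand a bond order of 1.46 for C1-C3 and a bond order of 1.48 for C4-N6.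

What charge does the moving hydrogen carry? The calculation assigns 0.16 e on H8 at the reactant end of the path and 0.21 e on H8 at the transition state.

How far have the two bonds to hydrogen come by their orders? H8-N6 has covered 49% of the way to its product bond order, and H8-C8 has covered 52% of the way to its product bond order. The two forming and breaking bonds have made 50% of their change in bond order on average. At the transition state, H8-C8 and H8-N6 are about equally far along. The blind forecast that the transition state would be central holds: the saddle point is central.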